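Which groups sit on or next to the reacting atoms in `CO[C:6](=[CH2:5])[CH2:1][O:4][C:8](C)=[S:3]>>CO[C:6]([CH2:5][S:3][C:8](C)=[O:4])=[CH2:1]`? A methoxy group stands on C6, and a methyl group stands on C8. C1 and C5 are both methylene carbons, one on each side of C6.

The step drawn here, read from left to right, is a [3,3] rearrangement of an O-allylic thiono compound to the S-allylic thiolo compound, drawn as one step.

How are the atoms joined in the reactant? C6 carries a double bond to C5 and a single bond to C1. C1 is bound to O4, and O4 to C8, which carries a double bond to S3.

Which bonds change? S3-C5 forms and O4-C1 breaks. C8-O4 rises to a double bond, and S3-C8 drops to a single bond. C1-C6 rises to a double bond, and C6-C5 drops to a single bond.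

What is the product? S3 links C5 to C8, C8 carries O4 and the methyl group, and C1 is a methylene end.

Nothing was optimised in a solvent model: the gas-phase geometries are kept, and the energy in such a model is computed on them as they are; barriers are told in electronic energy, at B3LYP-D3(BJ)/def2-SVP; each barrier stands above the reactant at its lowest located minimum. The path computed for this step runs through the chair saddle point.

For this step a barrier of 33.0 kcal/mol in the gas phase stands beside one of 30.0 kcal/mol in a conductor-like polarizable continuum model of acetonitrile, a shift of -3.0 kcal/mol with the change of medium.

Across the 367 steps counted in this class, the median of the shifts is -1.6 kcal/mol, and -2.5 kcal/mol to -0.5 kcal/mol is the span of eight in ten; this step is one of the counted; it lies below that span.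

As for a further step of this class, the estimate of the barrier in the conductor-like model of acetonitrile is the value in the gas phase less 1.6 kcal/mol, the margin being 1.1 kcal/mol, the farthest that the span runs from its median; such a margin leaves the continuum model's own error aside; the margin of this class is larger than half of its median shift (1.1 kcal/mol against 1.6 kcal/mol): in eight of ten counted steps the barrier shifts the same way, by -2.5 kcal/mol at one end and -0.5 kcal/mol at the other.

On the present step 33.0 kcal/mol less 1.6 kcal/mol comes out at 31.4 kcal/mol, while the conductor-like model of acetonitrile gives 30.0 kcal/mol; the two lie 1.4 kcal/mol apart, outside the margin; with nothing taken off the gap would be 3.0 kcal/mol.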